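What happens in the step `C(O[C@@H](CCn1ccnc1)[c:9]1[cH:8]cco1)c1c(F)ccc(c1)F.[CH3:7]>>c1c(F)c(cc(c1)F)CO[C@H]([C:9]1[C@@H:8]([CH3:7])C=CO1)CCn1ccnc1`, and how long is the forming bond and how high is the barrier at its transition state?

C9 is bonded to the ring oxygen and carries the side-chain carbon. That carbon bears the ether oxygen with its difluorobenzyl group, and a two-carbon chain that ends at the imidazole ring. C8 bears one hydrogen and is bonded to C9 and to the next ring carbon. C7 is the radical carbon with its three hydrogens. One bond forms, C8-C7, and C9-C8 falls to a single bond. In the product as drawn, C9 is the radical centre.

As drawn, the step is an addition of a small carbon radical to a ring carbon of a five-membered aromatic ring.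

The forecaster reasoned that attack at C8 would be the less favourable mode on this ring. It argued that the unpaired electron on C9 would have no allylic delocalisation. The forecaster expected an electronic barrier close to that of methyl addition to benzene. It reasoned that joining two species at a standard state would lose translational and rotational entropy, and it expected zero-point energy to rise as well. The forecaster concluded that both costs should add to the free energy barrier. The forecaster pictured an early-to-middle transition state, so it expected the forming C8-C7 bond to be long.

The computation shows a C8-C7 separation of 2.17 Å in the transition structure and C8-C7 measuring 1.54 Å in the path's last minimum. The blind guess of 2.28 Å for C8-C7 in the transition structure lay 0.11 Å too long. For the ring bond, the optimised structures have C9-C8 measuring 1.35 Å at the reactant end of the path, C9-C8 measuring 1.38 Å in the transition state and C9-C8 measuring 1.50 Å at the path's product end.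

For the energies, barriers count from the isolated molecules, as gas-phase free energy (298 K and 1 atm, low modes after Grimme). Behind both energies and geometries stands a neural network potential, OrbMol v2. The addition comes with a barrier of 21.2 kcal/mol. The blind guess of 19.0 kcal/mol for the barrier came out 2.2 kcal/mol too low. For the whole step the calculation arrives at a reaction energy that comes to -4.3 kcal/mol between the separate, relaxed molecules of both sides. The path was followed from a single starting conformer. The potential mimics ωB97M-V in def2-TZVPD. To match DFT on steps of this kind, the energy of the separated reactants was raised by four tenths of a kcal/mol.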